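`CCCC(C)(C)[C:8]#[CH:6].C[B:1](Cl)[Cl:7]`

Two bonds have to be made, C8-B1 and C6-Cl7, and one has to be broken, B1-Cl7, and we write the step on the board as `CCCC(C)(C)[C:8]#[CH:6].C[B:1](Cl)[Cl:7]>>CCCC(C)(C)/[C:8](=[CH:6]/[Cl:7])[B:1](C)Cl`. As drawn, from left to right, this step is a haloboration of an alkyne, boron and the halogen adding to one side over four centres.

Let us read the structures slowly. On the left we have a terminal alkyne: C6 carries its hydrogen, and C8 carries a quaternary carbon with two methyl groups and a propyl chain. Beside it stands the boron atom B1, with one methyl group and two chlorines, one of them Cl7. On the right, C8 bears the boron and keeps its carbon substituent, C6 bears Cl7 and keeps its hydrogen, and B1 is left with the methyl group and the other chlorine. C8-C6 is drawn triple on the left and double on the right. So Cl7 passes from B1 to C6, and B1 is bonded to C8 in the product.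

We have one saddle point for this step, and it is optimised at B3LYP-D3(BJ)/def2-SVP, as are the minima on both sides. Every other level we write on the board is a single point on those same structures. Two things are open. How high does this saddle point stand above the starting molecules? And how much does that number differ from level to level? The level is B3LYP-D3(BJ)/def2-SVP in the gas phase, the energies are given in electronic energy and a barrier is counted from the separated molecules, unless something else is named.

We take the shifts before the barriers themselves, one level at a time. What does PBE0-D3(BJ)/def2-TZVP do to the barrier? With B3LYP-D3(BJ)/def2-SVP as the reference, PBE0-D3(BJ)/def2-TZVP//B3LYP-D3(BJ)/def2-SVP moves the barrier, counted from the separated molecules, by no more than 0.6 kcal/mol, in electronic energy in the gas phase: the two values count as about the same. And the next level on the board? With B3LYP-D3(BJ)/def2-SVP as the reference, ωB97X-D/def2-SVP//B3LYP-D3(BJ)/def2-SVP gives a barrier, counted from the separated molecules, that is 1.8 kcal/mol higher, in electronic energy in the gas phase. And the last one? With B3LYP-D3(BJ)/def2-SVP as the reference, ωB97X-D/6-311+G(d,p)//B3LYP-D3(BJ)/def2-SVP gives a barrier, counted from the separated molecules, that is 4.0 kcal/mol higher, in electronic energy in the gas phase.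

Now we write the barriers themselves, in the same order. Our reference saddle point carries a barrier of 15.2 kcal/mol in electronic energy above the separated molecules at B3LYP-D3(BJ)/def2-SVP in the gas phase. Going along the board, the calculation gives a barrier of 15.8 kcal/mol in electronic energy above the separated molecules at PBE0-D3(BJ)/def2-TZVP//B3LYP-D3(BJ)/def2-SVP in the gas phase. Next comes a barrier of 17.0 kcal/mol in electronic energy above the separated molecules at ωB97X-D/def2-SVP//B3LYP-D3(BJ)/def2-SVP in the gas phase. The row closes with a barrier of 19.2 kcal/mol in electronic energy above the separated molecules at ωB97X-D/6-311+G(d,p)//B3LYP-D3(BJ)/def2-SVP in the gas phase.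

Now the other end of the path. Where does the product stand against the starting molecules? Here we write down a reaction energy that comes to -15.8 kcal/mol in electronic energy between the separate, relaxed molecules of the two sides at B3LYP-D3(BJ)/def2-SVP in the gas phase. Beside it we put a reaction energy that comes to -16.1 kcal/mol in electronic energy between the separate, relaxed molecules of the two sides at PBE0-D3(BJ)/def2-TZVP//B3LYP-D3(BJ)/def2-SVP in the gas phase. Then comes a reaction energy that comes to -16.2 kcal/mol in electronic energy between the separate, relaxed molecules of the two sides at ωB97X-D/def2-SVP//B3LYP-D3(BJ)/def2-SVP in the gas phase. The board ends with a reaction energy that comes to -13.3 kcal/mol in electronic energy between the separate, relaxed molecules of the two sides at ωB97X-D/6-311+G(d,p)//B3LYP-D3(BJ)/def2-SVP in the gas phase.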